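`C=C[C:1]#[N+:5][O-:7].O=C1C=C(F)C(=O)[CH:4]=[CH:6]1`

Two bonds have to be made, C1-C6 and O7-C4, and in the same step the triple bond C1-N5 becomes a double bond and the ring double bond C6-C4 drops to a single bond; as drawn, no bond is lost outright. The whole reaction reads `C=C[C:1]#[N+:5][O-:7].O=C1C=C(F)C(=O)[CH:4]=[CH:6]1>>C=C[C:1]1=[N:5][O:7][C@H:4]2C(=O)C(F)=CC(=O)[C@@H:6]12`. One reactant, `C=C[C:1]#[N+:5][O-:7]`, is a short open chain in which C1 is triply bonded to N5 and N5 is singly bonded to O7. N5 carries a formal positive charge and O7 a formal negative charge, and the molecule as a whole is neutral. C1 also bears a vinyl group, whose carbon-carbon double bond stands directly next to the triple bond. The other reactant, `O=C1C=C(F)C(=O)[CH:4]=[CH:6]1`, is a fluorinated para-benzoquinone: a six-membered ring with two carbonyl groups opposite each other and two ring double bonds. One of these double bonds joins C4 and C6; each of these two atoms bears one hydrogen and is bonded to a carbonyl carbon. The other double bond carries a single fluorine atom, on the carbon attached to the same carbonyl group as C4. The product, `C=C[C:1]1=[N:5][O:7][C@H:4]2C(=O)C(F)=CC(=O)[C@@H:6]12`, is a neutral bicycle. Its new five-membered ring runs C1, N5, O7, C4, C6 and back to C1, and it shares C4 and C6 with the six-membered ring. The vinyl group stays on C1. C4 now holds O7, one hydrogen and the carbonyl group next to the fluorinated carbon, while C6 holds C1, one hydrogen and the other carbonyl group. Both carbonyl groups remain in the six-membered ring, and the fluorine stays on its double bond, which lies between them. C4 and C6 are drawn as stereocentres.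

As drawn, this reaction is a 1,3-dipolar cycloaddition of a nitrile oxide to an alkene; a card of that class is counted over 54 such reactions that we have computed ourselves, each with a path that joins its two ends; all of them pair a nitrile oxide with a doubly activated cyclic alkene. At ωB97M-V/def2-TZVP//B3LYP-D3(BJ)/def2-SVP in the gas phase, all energies are electronic; a barrier counts from the separated molecules. Eight of ten barriers of the card lie between 5.1 kcal/mol and 12.6 kcal/mol; the median is 7.4 kcal/mol. As an estimate for a member left out, the median of the others has a mean absolute error of 2.3 kcal/mol; for 56% of the members it lies within two kcal/mol. Made without this reaction, the estimate is 7.3 kcal/mol. Calculated, the barrier is 8.7 kcal/mol. That lies inside the span of the card's middle eight tenths. The estimate is 1.4 kcal/mol too low; this miss is smaller than the card's mean error, 2.3 kcal/mol. At the saddle point, C1-C6: between 2.11 Å and 2.24 Å in eight of ten of the card's reactions, 2.17 Å by the card's estimate, 2.13 Å in the calculation; O7-C4: between 2.20 Å and 2.38 Å in eight of ten of the card's reactions, 2.29 Å by the card's estimate, 2.26 Å in the calculation. Judged by how far the bond changes have come, the transition state is early.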